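`CCOC(=O)[C:2]1=[CH:4][C:9](=O)[C@H:5]1F`

Notes to self. C5 carries the fluorine and one hydrogen, and it is bonded to C2 and to the carbonyl carbon C9. C2 carries the ethyl ester and is doubly bonded to C4, which bears a hydrogen and is joined to C9. The ring as drawn has four atoms.

Drawn out, the step is `CCOC(=O)[C:2]1=[CH:4][C:9](=O)[C@H:5]1F>>CCOC(=O)/[C:2]([CH:4]=[C:9]=O)=[CH:5]/F`. C9-C5 breaks. C2-C5 rises to a double bond, C9-C4 rises to a double bond, and C4-C2 drops to a single bond. The step drawn here, read from left to right, is an electrocyclic ring opening of a cyclobutenone to a vinylketene.

The forecaster reasoned that the ring sigma bond must be largely broken before the new pi system is in place. It mistakenly took fluorine to rotate outward, a motion that should lower the barrier relative to the inward path, but the drawn product has fluorine cis to C4, so in this step fluorine rotates inward. The ester was thought to add only a small electronic lowering. The forecaster argued that opening the ring should help the product, but that a ketene should be less stabilised than a ketone. It expected fluorine to sit less comfortably on an alkene carbon than on a saturated one. Conjugation with the ester should help the product somewhat. The forecaster concluded that the product should lie above the reactant.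

Now the height of the saddle point. Unless something else is named, an energy here is an electronic energy at ωB97M-V/def2-TZVP on geometries from B3LYP-D3(BJ)/def2-SVP in the gas phase, and a barrier is counted from the reactant at its lowest located minimum. The ring opening needs a barrier in electronic energy above the reactant at its lowest located minimum at ωB97M-V/def2-TZVP//B3LYP-D3(BJ)/def2-SVP in the gas phase that comes to 36.1 kcal/mol. The blind forecast of 30.0 kcal/mol for the barrier in electronic energy above the reactant at its lowest located minimum at ωB97M-V/def2-TZVP//B3LYP-D3(BJ)/def2-SVP in the gas phase was 6.1 kcal/mol too low.

Next, the same saddle point in other kinds of energy. Zero-point energy comes in first, with a barrier in electronic energy with zero-point energy above the reactant at its lowest located minimum at ωB97M-V/def2-TZVP//B3LYP-D3(BJ)/def2-SVP in the gas phase that comes to 34.2 kcal/mol. Thermal terms give a barrier in enthalpy above the reactant at its lowest located minimum at ωB97M-V/def2-TZVP//B3LYP-D3(BJ)/def2-SVP in the gas phase that comes to 34.3 kcal/mol. Free energy comes next, as a barrier in free energy (harmonic, 1 atm) above the reactant at its lowest located minimum at ωB97M-V/def2-TZVP//B3LYP-D3(BJ)/def2-SVP in the gas phase that comes to 34.4 kcal/mol. Changing the standard state gives a barrier in free energy (harmonic, 1 M) above the reactant at its lowest located minimum at ωB97M-V/def2-TZVP//B3LYP-D3(BJ)/def2-SVP in the gas phase that comes to 34.4 kcal/mol.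

The treatment of low modes after Grimme gives each vibration an entropy between that of a harmonic oscillator and that of a free rotor, closer to the rotor the softer the vibration, while zero-point energy and enthalpy stay harmonic. Under that treatment the calculation has a barrier in free energy (low modes after Grimme, 1 atm) above the reactant at its lowest located minimum at ωB97M-V/def2-TZVP//B3LYP-D3(BJ)/def2-SVP in the gas phase that comes to 34.2 kcal/mol. The switch of standard state on top of it yields a barrier in free energy (low modes after Grimme, 1 M) above the reactant at its lowest located minimum at ωB97M-V/def2-TZVP//B3LYP-D3(BJ)/def2-SVP in the gas phase that comes to 34.2 kcal/mol.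

The geometry's own level has its corrections too. Going from electronic energy to free energy (harmonic, 1 atm) at B3LYP-D3(BJ)/def2-SVP in the gas phase lowers the barrier, counted from the reactant at its lowest located minimum, by 1.6 kcal/mol. Going from electronic energy to free energy (low modes after Grimme, 1 M) at B3LYP-D3(BJ)/def2-SVP in the gas phase lowers the barrier, counted from the reactant at its lowest located minimum, by 1.8 kcal/mol.

Now the level of theory, with the geometries left alone. On the geometries optimised at B3LYP-D3(BJ)/def2-SVP, the saddle point's and those of the minima on both sides, the barrier in electronic energy above the reactant at its lowest located minimum in the gas phase comes to 32.1 kcal/mol at B3LYP-D3(BJ)/def2-SVP, 32.6 kcal/mol at B3LYP-D3(BJ)/6-31G(d), 37.0 kcal/mol at ωB97X-D/6-311+G(d,p) and 36.1 kcal/mol at ωB97M-V/def2-TZVP. The functional stays put in the first comparison. Set against B3LYP-D3(BJ)/def2-SVP, B3LYP-D3(BJ)/6-31G(d)//B3LYP-D3(BJ)/def2-SVP moves the barrier, counted from the reactant at its lowest located minimum, by 0.5 kcal/mol, which counts as about the same, both in electronic energy in the gas phase. The second comparison swaps functional and basis set alike. Set against B3LYP-D3(BJ)/def2-SVP, ωB97X-D/6-311+G(d,p)//B3LYP-D3(BJ)/def2-SVP raises the barrier, counted from the reactant at its lowest located minimum, by 4.9 kcal/mol, both in electronic energy in the gas phase.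

Last, where the step leads. The path ends at a reaction energy in electronic energy between the minima at the two ends of the path at ωB97M-V/def2-TZVP//B3LYP-D3(BJ)/def2-SVP in the gas phase that comes to -7.7 kcal/mol. The geometry's own level gives a reaction energy in electronic energy between the minima at the two ends of the path at B3LYP-D3(BJ)/def2-SVP in the gas phase that comes to -12.2 kcal/mol. The relaxed molecules give a reaction energy in electronic energy between the separate, relaxed molecules of the two sides at ωB97M-V/def2-TZVP//B3LYP-D3(BJ)/def2-SVP in the gas phase that comes to -9.5 kcal/mol. The blind forecast of 4.0 kcal/mol for the reaction energy in electronic energy between the separate, relaxed molecules of the two sides at ωB97M-V/def2-TZVP//B3LYP-D3(BJ)/def2-SVP in the gas phase was 13.5 kcal/mol too high.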